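`CO[C:7]1=[CH:5][C@:8](C)([C:3](C)=O)[CH:9]=[CH:1]1`

An acetyl group and a methyl group sit on the same ring carbon, C8, in the reaction `CO[C:7]1=[CH:5][C@:8](C)([C:3](C)=O)[CH:9]=[CH:1]1>>CO[C:7]1=[CH:1][C@@H:9]([C:3](C)=O)[C:8](C)=[CH:5]1`. As drawn, from left to right, this step is a [1,5]-sigmatropic shift of an acyl group around a cyclopentadiene ring. The reactant is a five-membered carbon ring. Its ring atoms run in the order C7, C5, C8, C9, C1, and the last of these is bonded back to C7. C8 is the one saturated ring atom. It bears four carbon neighbours: C5 and C9 in the ring, the methyl carbon, and C3, the carbonyl carbon of the acetyl group. The ring holds two double bonds, C7-C5 and C9-C1. C7 carries a methoxy group, while C5, C9 and C1 each carry one hydrogen. C9 and C5 are thus the two ring atoms directly next to the acetyl-bearing carbon, and the methoxy group stands on the neighbour of C5.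

Six bonds change as drawn: one forms, one breaks, and four change their order. C3-C9 forms and C3-C8 breaks in the same step. C8-C5 rises to a double bond, and C1-C7 rises to a double bond. C9-C1 drops to a single bond, and C7-C5 drops to a single bond. The acetyl group itself stays intact: C3 keeps its oxygen and its methyl group.

In the product `CO[C:7]1=[CH:1][C@@H:9]([C:3](C)=O)[C:8](C)=[CH:5]1`, C9 is the saturated ring atom, bearing the acetyl group and its hydrogen. C8 now bears the methyl group as its one substituent and is a doubly bonded ring atom. The stereocentre as drawn stands at C8 in the reactant and at C9 in the product.

B3LYP-D3(BJ)/def2-SVP for energies, geometries and harmonic frequencies alike, an ideal gas at 298.15 K and 1 atm; in this class one molecule passes through the saddle point, and barriers count from the reactant at its lowest located minimum. From electronic to Gibbs free energy a barrier adds three changes: zero-point energy, thermal enthalpy, and entropy times minus the temperature. This reaction's barrier: 21.4 kcal/mol in electronic energy, 21.1 kcal/mol in free energy; the correction is -0.3 kcal/mol. 145 reactions counted for the class: a median correction of -0.6 kcal/mol, four in five between -1.4 kcal/mol and +0.1 kcal/mol; here it lies inside that range. Taking 0.6 kcal/mol off the electronic barrier of each of these reactions gave the one in free energy to within 0.8 kcal/mol in at least four cases in five: the margin to keep. 21.4 kcal/mol less 0.6 kcal/mol leaves 20.8 kcal/mol; computed: 21.1 kcal/mol; the gap, 0.3 kcal/mol, lies inside the margin.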